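`[CoH:4]<-1(<-[C-]#[O+])(<-[P:3](C)(C)C)(<-[C-:5]#[O+])<-[CH:1](=[CH2:6]1)[C@@]1(C[C@H]([C@]2(C3[C@@](CC(=O)C=3)([C@@H](C)[C@@H]1O)CC[C@H]2C)C)O)C`

The organic partner is a polycyclic ketone with two hydroxyl groups, and its vinyl group, C1-C6, sits side-on on cobalt: `[CoH:4]<-1(<-[C-]#[O+])(<-[P:3](C)(C)C)(<-[C-:5]#[O+])<-[CH:1](=[CH2:6]1)[C@@]1(C[C@H]([C@]2(C3[C@@](CC(=O)C=3)([C@@H](C)[C@@H]1O)CC[C@H]2C)C)O)C>>[Co:4](<-[P:3](C)(C)C)(<-[C-:5]#[O+])([C@@H:1]([C@@]1(C)[C@H]([C@H](C)[C@@]23CC(C=C3[C@@]([C@H](O)C1)(C)[C@@H](CC2)C)=O)O)[CH3:6])<-[C-]#[O+]`. At the start Co4 carries trimethylphosphine and two carbon monoxide ligands. The same metal also holds the hydride H4. The step is a hydride shift from cobalt to the end carbon of a bound alkene. C6-H4 forms while Co4-H4 and Co4-C6 turn into an agostic contact. A neural network potential named OrbMol v2 provided energies and coordinates; OrbMol v2 aims to copy ωB97M-V/def2-TZVPD, and a small network taught at this level on like steps corrected geometries and energies alike. C6 is the end carbon of the vinyl group, and C1 is bonded to a quaternary ring carbon.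

The forecaster had the drawing, the kind of step, the method and a note on the starting form, but no number. The forecaster saw the alkene lying out of line with the metal-hydrogen bond, and it reasoned that turning it into line would cost energy and add to the climb. It judged hydrogen migration on cobalt easy in itself, with the carbonyls keeping the hydride fairly mobile. It still took this direction to be the hindered one, as C1 had to end up on cobalt and the framework would be pressed against the phosphine and carbonyls. It expected an unsaturated alkyl, probably helped by an agostic contact from the new methyl group, and a step roughly level or mildly uphill. It predicted a moderate barrier and a tight, three-centred saddle point, with H4 still held mainly by cobalt.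

Now for the calculation. All three points were treated as singlets. At the start the alkene lies across the line from Co4 to H4, and at the transition state it is still partly turned. On Co4, P3 starts beside H4, and at the end it still stands beside H4. How far has the hydrogen travelled along the way? Co4-H4 is 1.47 Å in the starting form, 1.48 Å at the top of the barrier and 1.73 Å in the final form. The forecast of 1.53 Å for Co4-H4 in the transition structure came out 0.05 Å too long. At the top of the barrier C6-H4 is 1.63 Å, in the final form 1.17 Å. For C6-H4 at the saddle the guess came to 1.70 Å, 0.07 Å too long. The angle Co4-H4-C6 measures 84° at the top of the barrier. Next come the carbons on the metal. In the starting form Co4-C6 is 2.05 Å, at the top of the barrier 2.09 Å, in the final form 2.19 Å. Co4-C1 is 2.06 Å at the top of the barrier and 1.96 Å in the final form. At the top of the barrier C1-C6 stands at 1.41 Å; it is 1.40 Å in the starting form and 1.50 Å in the final form. The product drawing has C1 on Co4 as an alkyl carbon and C6 as a methyl group. At the end H4 and C6 are held by Co4 in an agostic contact, which the drawing omits. The ligands that stay on the metal finish the picture. At the top of the barrier Co4-P3 measures 2.20 Å; it is 2.16 Å in the starting form and 2.23 Å in the final form. Co4-C5 passes from 1.79 Å in the starting form to 1.76 Å at the top of the barrier and to 1.74 Å in the final form.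

What does the step cost? Barriers count from the starting form, as gas-phase electronic energy. The hydride shift takes a climb of 9.6 kcal/mol to the saddle point. One starting conformer lies behind the barrier. On the barrier the forecaster offered 14.0 kcal/mol, which is 4.4 kcal/mol too high. End minus start is -0.7 kcal/mol, too little to call one the lower. The electronic energies include no zero-point energy, and a hydrogen moves in this step. Keep the limits of this picture in view when you use it. One arrangement of the ligands was computed. No other reactive group of the molecule was tried. The other steps of the cycle were not calculated. The drawing fixed which carbon ends on cobalt, and the calculation did not choose it.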